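Reactant end of the path, where no bond has started to change: two separate molecules, and the step as drawn is `CO[c:2]1[cH:3][cH:9]oc(=O)[cH:4]1.C[C:6]#[C:5]C=O>>CO[C:2]1=[CH:3][C@H:9]2OC(=O)[C@@H:4]1[C:6](C)=[C:5]2C=O`. On the left stand the pyrone `COc1ccoc(=O)c1` and the alkyne `CC#CC=O`, on the right the bicyclic product `COC1=C[C@H]2OC(=O)[C@@H]1C(C)=C2C=O`. The step drawn here, read from left to right, is a Diels-Alder reaction of a 2-pyrone with an alkyne.

Take the pyrone. It is a six-membered ring of five carbons and one oxygen, and the ring oxygen is bonded to the lactone carbonyl carbon on one side and to C9 on the other. Going round from C9, the ring runs through C3, C2 and C4 and arrives back at the carbonyl carbon. C2 carries the methoxy group. C3, C9 and C4 each carry a hydrogen. So C9 is bonded directly to the ring oxygen, while C4 has the carbonyl carbon as one ring neighbour and the methoxy-bearing C2 as the other. The alkyne is a chain of four carbons. C6 and C5 are the triple-bonded pair: C6 carries a methyl group, C5 a formyl group.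

Now the bonds. The ends of the four-atom stretch C4, C2, C3, C9 are the atoms that meet the alkyne. Two bonds form: C4-C6, joining the carbon next to the carbonyl to the methyl-bearing alkyne carbon, and C9-C5, joining the carbon next to the ring oxygen to the formyl-bearing alkyne carbon. No bond breaks in this step as drawn. The other changes are changes of order. C2-C3 rises to a double bond. C4-C2 drops to a single bond. C3-C9 drops to a single bond. C6-C5 goes from a triple bond to a double bond.

In the product, C4 and C9 are the two bridgehead carbons, each still with its hydrogen and each drawn with a fixed configuration. Three two-atom bridges link them: C2 and C3, doubly bonded, with the methoxy group on C2; C6 and C5, doubly bonded, with the methyl group on C6 and the formyl group on C5; and the carbonyl carbon and oxygen of the lactone.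

Energies are electronic, at B3LYP-D3(BJ)/def2-SVP in the gas phase, counted from the complex of the two partners; how far a bond has come means the share made of its change in Wiberg bond order between the path's two ends. 28.3 kcal/mol is the barrier, -30.1 kcal/mol the reaction energy. The saddle point has C4-C6 at 2.08 Å (bond order 0.42) and C9-C5 at 2.33 Å (bond order 0.27). On the mean the two forming bonds have come 35% of their way at the saddle point; the 157 steps of its class computed alike show a median of 33%, eight of ten between 31% and 35%: this step lies at the upper edge of that span, within a point of its end. Cut in two at their median reaction energy, -31.9 kcal/mol, these steps part so: the more downhill half has its saddle points at a median of 32%, the other half at 34%: in this class the bonds have come less far at the saddle points of the more downhill steps; this step is of the less downhill half. Three classes, computed alike and ordered by their median reaction energies, each with that median and, behind it, the median of how far the bonds have come at its saddle points: 52 steps of the kind a hydroboration of an alkyne by a free monomeric borane, boron and hydrogen adding to one side over four centres: -48.6 kcal/mol, 28%; this step's own class, 157 steps: -31.9 kcal/mol, 33%; 701 steps of the kind an electrocyclic ring opening of a cyclobutenone to a vinylketene: -1.1 kcal/mol, 59%. Eight of ten or more of the steps of this step's class keep within 2 points of its median; allow for as much on a next step of the class; less far the more downhill that next step is.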